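Which bonds have to be made, and which broken, in `COC(=O)[C:9](C)=[N+:7]=[N-:8].Cl[C:2]#[CH:4]>>COC(=O)[C@:9]1(C)[N:7]=[N:8][CH:4]=[C:2]1Cl`? As drawn, from left to right, this step is a 1,3-dipolar cycloaddition of a diazo compound to an alkyne.

You need two new bonds, C9-C2 and N8-C4, and you can read both straight off the labels. Does anything break outright? Nothing does: each pair of atoms bonded on the left is still bonded on the right.

Now take the molecules one at a time. What is the left-hand one? It is a diazo ester. C9 carries a methyl group and a methyl ester group, joined through the carbonyl carbon of the ester, and its third partner is N7, drawn with a double bond. N7 is in turn doubly bonded to N8, the end atom of the chain. N7 bears a formal plus charge and N8 a formal minus charge, and the molecule as a whole is neutral.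

And the right-hand one? It is chloroacetylene, an alkyne of two carbons. C2 carries the chlorine, C4 carries the hydrogen, and C2-C4 is a triple bond.

Which end pairs with which? C9 bonds to C2, the carbon with the chlorine, and N8 bonds to C4, the carbon with the hydrogen. You can now go through the bonds already present. C9-N7 drops to a single bond, and C2-C4 drops to a double bond. N7-N8 is drawn as a double bond on both sides of the arrow, and the formal charges on N7 and N8 are absent from the right-hand side.

What is new in the product? A five-membered ring of C9, N7, N8, C4 and C2. C9 now bears four different partners, the methyl group, the ester group, N7 and C2, and is drawn as a stereocentre.

In this class two molecules meet at the saddle point; level, geometries and harmonic frequencies: B3LYP-D3(BJ)/def2-SVP; ideal gases, 298.15 K, 1 atm each; barriers count from the separated molecules. The Gibbs free energy of activation is the electronic barrier plus the changes in zero-point energy and thermal enthalpy, plus the entropy term, which is minus the temperature times the change in entropy. 13.2 kcal/mol in electronic energy, 25.3 kcal/mol in free energy: a correction of +12.1 kcal/mol. The entropy term alone comes to +12.1 kcal/mol: at the saddle point two molecules move as one unit, and free motion has turned into vibration. Over 227 counted reactions of the class: a median of +12.8 kcal/mol, +11.6 kcal/mol to +14.4 kcal/mol for four in five; here it lies inside that range. For a further reaction of the class: its electronic barrier plus 12.8 kcal/mol, margin 1.6 kcal/mol: enough in at least four of five counted reactions. Here: 26.0 kcal/mol by the sum, 25.3 kcal/mol by the calculation: 0.7 kcal/mol apart, inside the margin.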